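Start with what is drawn around the reacting atoms in `C[C@@H](C#N)[C@@H:9](C)[OH:8]>>C[C@@H](C#N)[C:9](C)=[O:8].[H][H]`: C9 carries a methyl group and the hydroxyl oxygen O8, and next to it stands a carbon with a methyl group and a cyano group.

In this step, as in every member of its class, a hydrogen-hydrogen bond forms, a carbon-hydrogen bond breaks, a hydrogen-oxygen bond breaks and a carbon-oxygen single bond becomes a double bond; the members are steps that start from one molecule, all from two public data sets and recomputed here. The class takes in which changing bonds share an atom and leaves out all else in a structure; in size the members go up to 9 non-hydrogen atoms.

What is the starting molecule? It is a secondary alcohol with a cyano group on the neighbouring carbon. C9 is a stereocentre as drawn, and it holds H9 directly, while O8 holds H8. Where do the two hydrogens come from? You find them on adjacent atoms, both in the one molecule, and the drawing shows no second reactant.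

Which bonds change, label by label? C9-H9 breaks. O8-H8 breaks. H9-H8 forms, between the two hydrogens you have just located. C9-O8 rises to a double bond. At the saddle point the reacting atoms C9, O8, H8 and H9 form a ring of four atoms.

And what do you have at the end? One molecule has become two: a ketone, in which C9, the stereocentre of the alcohol, is now a carbonyl carbon double-bonded to O8, and dihydrogen, with H8 and H9 bound to each other.

The two barriers told here count from the minimum at the reactant end of the path; in this class one molecule passes through the saddle point; all at B3LYP-D3(BJ)/def2-SVP, geometries and harmonic frequencies too, as an ideal gas at 298.15 K and 1 atm. A free energy of activation holds more than the electronic barrier: the changes in zero-point energy and thermal enthalpy, and the entropy change times minus the temperature. This step has an electronic barrier of 85.9 kcal/mol; in free energy it stands at 80.2 kcal/mol: a correction of -5.7 kcal/mol. Among 102 steps of this class the correction runs from -6.9 kcal/mol to -5.4 kcal/mol in four cases of five, with -5.9 kcal/mol as its median; the step told here lies inside that range. On a further step of the class take 5.9 kcal/mol off the electronic barrier and keep a margin of 1.0 kcal/mol: that held in at least four of five counted steps. The rule's answer for this step is 80.0 kcal/mol, the calculated barrier 80.2 kcal/mol; they part by 0.2 kcal/mol: inside the margin.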